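Start with `O=[C:3]1[O:6][CH2:7][CH:2]=[CH:8][C@H:4]1C(F)(F)F` as drawn, the way you would look at it before planning anything. The ring has six atoms and holds an ester group. C3 is the carbonyl carbon of that ester, and the ring oxygen O6 sits on it. O6 is bonded to the methylene carbon C7. C7 is joined to C2, C2 is double-bonded to C8, and C8 is joined to C4. C4 carries the trifluoromethyl group and is bonded to C3 as well.

The products are `O=[C:3]=[O:6]` and the diene `[CH2:7]=[CH:2]/[CH:8]=[CH:4]\C(F)(F)F`. C3, O6 and the carbonyl oxygen leave as carbon dioxide, while C4, C8, C2 and C7 stay joined as the chain of the diene. The trifluoromethyl group stays on C4, and C7 becomes the methylene end. So C4-C3 and C7-O6 break. C4-C8 rises to a double bond, and so does C2-C7. O6-C3 rises to a double bond too, and C8-C2 drops to a single bond.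

The forecaster pictured this step as the reverse of a cycloaddition, with carbon dioxide as the two-atom partner. It reasoned that such a split would run as one concerted event through a single transition state, with no intermediate on the way. The forecaster reasoned that in the addition direction the nucleophilic diene end would attack the carbon of carbon dioxide at the start, so in the reverse direction C7-O6 should loosen first and C4-C3 should lag. The forecaster expected the transition state to sit roughly midway, with both bonds stretched. It expected the barrier to be set by the loss of a ring and the need to partly break two strong bonds at once.

Now to the calculation, walking the path from the reactant end to the product end. The level is B3LYP-D3(BJ)/def2-SVP in the gas phase and the energies are given in electronic energy, unless something else is named; a barrier is counted from the minimum at the reactant end of the path. By bond order is meant the Wiberg bond order in the IAO basis, by charge the IAO charge.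

Where does the transition state lie? The transition state comes at 53% of the stretch of the path in which the bonds change. The two ring bonds that break are the place to look: 53% into the stretch of the path in which the bonds change, the electronic energy at B3LYP-D3(BJ)/def2-SVP in the gas phase stands at 46.2 kcal/mol above the minimum at the reactant end of the path; C4-C3 is 1.86 Å long (bond order 0.54), C7-O6 is 2.14 Å long (0.30).

How high is the step for anyone thinking of heating this ring? The calculation gives a barrier in electronic energy above the minimum at the reactant end of the path at B3LYP-D3(BJ)/def2-SVP in the gas phase that comes to 46.2 kcal/mol. Beside it stands a barrier in electronic energy above the minimum at the reactant end of the path at ωB97M-V/def2-TZVP//B3LYP-D3(BJ)/def2-SVP in the gas phase that comes to 52.2 kcal/mol. The blind forecast of 44.0 kcal/mol for the barrier in electronic energy above the minimum at the reactant end of the path at B3LYP-D3(BJ)/def2-SVP in the gas phase came out 2.2 kcal/mol too low. As for the place of the top on the path, the blind forecast that the transition state would be central holds: judged by how far the bond changes have come, the transition state is central.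

Then, on the product side of the transition state, the same pair of bonds is the thing to look at: 98% into the stretch of the path in which the bonds change, the electronic energy at B3LYP-D3(BJ)/def2-SVP in the gas phase stands at 23.1 kcal/mol above the minimum at the reactant end of the path; C4-C3 is 2.39 Å long (bond order 0.08), C7-O6 is 2.43 Å long (0.03).

Do the two breaking bonds change together or one after the other? The useful marks are the places where each bond has gone through its midpoint. C7-O6 is half changed at 42% of the stretch of the path in which the bonds change, and C4-C3 is half changed at 57% of that stretch. The blind forecast that C7-O6 would change before C4-C3 along the path has the numbers leaning its way: they put C7-O6 ahead, though not by enough on every measure for a firm call. The last question is whether anything interrupts the path between the ring and the two products. The forecast that the path would run in one stage holds: along the path the bonds change in one stage.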